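`O=c1o[cH:9][c:2](C(F)(F)F)[cH:7][cH:1]1.Br[C:3]#[CH:8]>>O=C1O[C@@H:9]2[C:2](C(F)(F)F)=[CH:7][C@H:1]1[C:3](Br)=[CH:8]2`

`O=c1o[cH:9][c:2](C(F)(F)F)[cH:7][cH:1]1.[CH:3]#[CH:8]>>O=C1O[C@@H:9]2[C:2](C(F)(F)F)=[CH:7][C@H:1]1[CH:3]=[CH:8]2`

Each of the two reactions drawn here, read from left to right, is a Diels-Alder reaction of a 2-pyrone with an alkyne.

The bromo member and the hydrogen member differ at one atom of the alkyne: C3 carries a bromine in the bromo member and a hydrogen in the hydrogen member, while C8 carries a hydrogen in each. The alkyne is bromoacetylene in the bromo member and acetylene in the hydrogen member. The diene is one molecule for the two: a pyrone, a six-membered ring in which a carbonyl carbon and a ring oxygen stand between C1 and C9, with C7 and C2 completing the ring and a trifluoromethyl group on C2. In each member two bonds form, C1-C3 and C9-C8, and no bond is drawn as breaking. C1-C7 and C2-C9 drop to single bonds, C7-C2 rises to a double bond, and C3-C8, a triple bond in the alkyne, is a double bond in the product. The changed group stands directly on a reacting atom, C3, which gains the C1-C3 bond; the trifluoromethyl group stands on C2, next to C9. Each product is a bridged bicyclic lactone: C1 and C9 are the bridgeheads, joined by three bridges of two atoms each, namely the lactone unit, C7 and C2, and C3 and C8.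

The energies at both levels rest on the geometries optimised at B3LYP-D3(BJ)/def2-SVP; the numbers compared are electronic energies in the gas phase; either member's barrier starts from the separated molecules; no lower barrier is named where the two lie within 1.0 kcal/mol. The barriers at M06-2X/def2-TZVP are 24.3 kcal/mol for the bromo member and 22.5 kcal/mol for the hydrogen member; the gap is 1.8 kcal/mol, and the lower barrier is the hydrogen member's. At ωB97M-V/def2-TZVP the calculation gives 23.6 kcal/mol for the bromo member and 22.6 kcal/mol for the hydrogen member: 1.0 kcal/mol apart, and so too close to call. Set against M06-2X/def2-TZVP, ωB97M-V/def2-TZVP moves the bromo member's barrier by -0.7 kcal/mol and the hydrogen member's by +0.1 kcal/mol; taken as the hydrogen member's barrier less the bromo member's, the gap is -1.8 kcal/mol at M06-2X/def2-TZVP and -1.0 kcal/mol at ωB97M-V/def2-TZVP, a move of 0.8 kcal/mol. With 533 pairs of 315 reactions of this class counted, a barrier's move has a median size of 0.5 kcal/mol, a gap's move one of 0.3 kcal/mol, and eight of ten gaps move by no more than 0.6 kcal/mol; 319 of the pairs have a gap that is called at M06-2X/def2-TZVP: at ωB97M-V/def2-TZVP the order is kept in 273 of these, turned round in none and too close to call in 46; this pair is among those counted. Turning to a further pair of the class, the gap at ωB97M-V/def2-TZVP is usually found within 0.6 kcal/mol of the gap at M06-2X/def2-TZVP; the barriers themselves move somewhat further: 0.5 kcal/mol in the median against 0.3 kcal/mol, less than twice as far; the 0.6 kcal/mol comes from the spread of the gaps' moves and holds nothing of the error of either level. This pair's gap moves by 0.8 kcal/mol, beyond the 0.6 kcal/mol that eight of ten keep; the order of the two is called at M06-2X/def2-TZVP and too close to call at ωB97M-V/def2-TZVP.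

How often such an estimate holds was counted on some computed cases of the class; for further cases it may hold less often.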